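Start with the drawing, and with what sits on and next to each atom that reacts: `[CH3:9][OH:1].C/[N:8]=[CH:6]/CC1OCCO1>>[CH2:9]=[O:1].C[NH:8][CH2:6]CC1OCCO1`. As drawn, from left to right, this step is an uncatalysed transfer of two hydrogens from an alcohol to an imine.

On the left stands methanol. C9 is its methyl carbon, carrying H9 and two further hydrogens, and its oxygen O1 carries H1. Nothing else sits on either reacting atom. The partner is an imine with a methyl group on N8. The other end of the double bond, C6, bears one hydrogen and a methylene group. That methylene links C6 to a carbon of a five-membered dioxolane ring, the ring carbon that bears both ring oxygens. The other two ring atoms are methylene carbons, and no bond of the ring is among those that change.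

Each of the two hydrogens moves between a different pair of atoms. H9 passes from carbon to carbon: H9-C9 breaks and H9-C6 forms. H1 passes from oxygen to nitrogen: O1-H1 breaks and H1-N8 forms. Between the heavier atoms, C9-O1 rises to a double bond and C6-N8 drops to a single bond.

Two molecules come out. One is formaldehyde, with C9 bearing two hydrogens. The other is a secondary amine, in which N8 now bears a hydrogen and C6 is a methylene carbon with the former H9 on it.

Geometries from B3LYP-D3(BJ)/def2-SVP; on them electronic energies in the gas phase, barriers from the separated molecules. This step's barrier is 29.3 kcal/mol at M06-2X/def2-TZVP and 29.3 kcal/mol at ωB97M-V/def2-TZVP: it moves by 0.0 kcal/mol. That move has a median of -0.2 kcal/mol in its class (50 steps computed alike) and runs from -0.7 kcal/mol to +0.2 kcal/mol in eight of ten: this step lies inside that span. The class's median move, -0.2 kcal/mol, is small: what counts on a next step of this class computed alike is the allowance: the barrier at M06-2X/def2-TZVP with the median added came within 0.5 kcal/mol of the barrier at ωB97M-V/def2-TZVP in eight of ten or more of these steps. On this step itself 29.3 kcal/mol with the median added gives 29.1 kcal/mol, 0.2 kcal/mol from the 29.3 kcal/mol at ωB97M-V/def2-TZVP: within that allowance; with nothing added the two barriers lie 0.0 kcal/mol apart; this step is itself among the 50 steps counted.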